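Bonds to make and break, read straight off the drawing: `C/[CH:7]=[S+:2]/[O-:3].C=CC(=O)[CH:4]=[CH2:1]>>C=CC(=O)[C@@H:4]1[O:3][S:2][C@@H:7](C)[CH2:1]1`. The step drawn here, read from left to right, is a 1,3-dipolar cycloaddition of a sulfine (a thiocarbonyl oxide) to an alkene. C7-C1 forms and O3-C4 forms: these are the two new bonds, and each one joins the two molecules. Nothing is drawn as breaking outright. C7-S2 drops to a single bond, and C1-C4 drops to a single bond. S2-O3 is drawn single on both sides, so the drawing alone shows no change there. The sulfine `C/[CH:7]=[S+:2]/[O-:3]` supplies the three atoms C7, S2 and O3. C7 carries one hydrogen and a methyl group and is double-bonded to S2; S2 has the formal positive charge, and O3, bonded to S2 alone, has the formal negative charge. The partner `C=CC(=O)[CH:4]=[CH2:1]` is divinyl ketone, a carbonyl group flanked by two vinyl groups. One vinyl group reacts: C4 is its inner carbon, bearing one hydrogen and bonded to the carbonyl carbon, and C1 is its methylene end. The carbonyl group and the second vinyl group are carried through unchanged. The ends pair up this way: C7 goes to the terminal C1, and O3 goes to C4, the carbon next to the carbonyl group. The transition state is exo, with the carbonyl group s-cis to the reacting double bond, and there the reacting atoms C1, C4, O3, S2 and C7 form a ring of five atoms. The product `C=CC(=O)[C@H:4]1[CH2:1][C@H:7](C)[S:2][O:3]1` is neutral, with a new five-membered ring in which S2 and O3 are neighbours; C4 now bears the acryloyl group, C7 the methyl group, and both are stereocentres as drawn. The geometries come from B3LYP-D3(BJ)/def2-SVP; the barriers, electronic energies in the gas phase, count from the separated molecules. From B3LYP-D3(BJ)/def2-SVP to ωB97M-V/def2-TZVP this step's barrier goes from 2.7 kcal/mol to 14.2 kcal/mol: by +11.5 kcal/mol. For that change the class's median is +11.7 kcal/mol over 423 steps computed alike; eight of ten lie between +10.7 kcal/mol and +12.6 kcal/mol; this step lies inside that span. In eight of ten or more of these steps the class's median, added to the barrier at B3LYP-D3(BJ)/def2-SVP, gave the barrier at ωB97M-V/def2-TZVP to within 1.0 kcal/mol: on a next step of the class computed alike allow for that much. On this step itself 2.7 kcal/mol with the median added gives 14.4 kcal/mol, 0.2 kcal/mol from the 14.2 kcal/mol at ωB97M-V/def2-TZVP: within that allowance.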